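What could the forecaster see, and what could it not? It saw the structures, the bonds that change and the question put to it. The reaction as drawn was this: `COC(=O)[C:5]#[N+:2][N-:7]C.COC[C:4]#[CH:6]>>COC[c:4]1[c:5](C(=O)OC)[n:2][n:7](C)[cH:6]1`. Every number of the calculation stayed hidden from it.

The step drawn here, read from left to right, is a 1,3-dipolar cycloaddition of a nitrile imine to an alkyne.

Which atoms meet? Partner A is `C[N-:7][N+:2]#[C:5]C(=O)OC`, which bears N2, C5 and N7, and partner B is `[CH:6]#[C:4]COC`, which bears C4 and C6. In partner A, C5 carries the ester group and N7 carries the methyl group, with N2 between them. In partner B, C4 is the internal carbon of the triple bond and bears the methoxymethyl group, while C6 is the terminal carbon with its hydrogen. The new bonds are C5-C4 and N7-C6. The drawn product holds C4, C5, N2, N7 and C6 in a five-membered ring, and each group stays on the atom that brought it.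

How far along the path should the saddle point lie? The forecaster reasoned that a nitrile imine would be a reactive dipole. It expected the closing of the ring to be strongly exothermic. It concluded that the transition state should be early, with both forming bonds still long.

How long should the two contacts be at that point? The forecaster reasoned that the ester group would make C5 the most electrophilic end of the dipole. It expected the C5-C4 contact to be the shorter of the two. It expected the N7-C6 contact to stay the longer one, with N7 reaching for the terminal carbon C6.

How high should the barrier be? The forecaster thought that the triple bond of partner B would be essentially unactivated. It judged the pairing of C5 with the internal carbon C4 to be the less natural match, and it expected that pairing to raise the barrier slightly.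

What kind of point does the calculation locate? The saddle point has a single imaginary frequency of 303i cm-1. The path runs in one stage. In that mode, C5-C4 makes up 64% of the stretching of the two forming bonds in the imaginary mode, and N7-C6 makes up 36% of the stretching of the two forming bonds in the imaginary mode.

How long are the contacts there? The optimised structure has a C5-C4 distance of 2.35 Å at the transition state; the forecast of 2.25 Å for C5-C4 was 0.10 Å too short, which counts as a hit. Beside it stands an N7-C6 distance of 2.42 Å; the forecast of 2.50 Å for N7-C6 was 0.08 Å too long, which counts as a hit. The finished ring has a C5-C4 distance of 1.43 Å at the product end of the path and an N7-C6 distance of 1.37 Å.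

How far have the bonds come at the saddle point? The bond orders are of Wiberg's kind, in the IAO basis, at B3LYP-D3(BJ)/def2-SVP. The two new contacts carry C5-C4 with a bond order of 0.21 at the transition state and N7-C6 with a bond order of 0.18. The bonds of the old skeleton show N2-N7 with a bond order of 1.54, C5-N2 with a bond order of 1.99 and C4-C6 with a bond order of 2.64. C5-C4 stands at 17% of its change in bond order, and N7-C6 stands at 14% of its change in bond order. The two forming bonds have made 15% of their change in bond order on average. The blind forecast that the transition state would be early holds: the saddle point is early.

How do the two new bonds stand to each other? C5-C4 and N7-C6 are about equally far along at the transition state, with a synchronicity of 0.92 at the transition state.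

Which orbitals face each other? Partner A has the HOMO of partner A at -6.5 eV at B3LYP-D3(BJ)/def2-SVP and the LUMO of partner A at -1.3 eV at B3LYP-D3(BJ)/def2-SVP. Partner B has the HOMO of partner B at -7.4 eV at B3LYP-D3(BJ)/def2-SVP and the LUMO of partner B at 0.6 eV at B3LYP-D3(BJ)/def2-SVP. The gap from the HOMO of partner B to the LUMO of partner A at B3LYP-D3(BJ)/def2-SVP, 6.1 eV, is smaller than the gap from the HOMO of partner A to the LUMO of partner B at B3LYP-D3(BJ)/def2-SVP, 7.1 eV.

What does it cost to bring the partners into the shape of the saddle point? Here the level is ωB97M-V/def2-TZVP//B3LYP-D3(BJ)/def2-SVP in the gas phase, energies are told in electronic energy and a barrier is measured from the complex of the two partners, save where something else is named. For the separated molecules, the 11.1 kcal/mol of electronic energy to distort partner A, the 4.8 kcal/mol of electronic energy to distort partner B and the electronic interaction energy of -13.0 kcal/mol between them add up to the barrier of 2.9 kcal/mol in electronic energy above the separated molecules at B3LYP-D3(BJ)/def2-SVP in the gas phase. The electronic distortion energy of partner B at B3LYP-D3(BJ)/def2-SVP in the gas phase, 4.8 kcal/mol, is smaller than that of partner A, 11.1 kcal/mol.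

What lies at the two ends of the path? The step comes with a reaction energy that comes to -112.8 kcal/mol between the minima at the two ends of the path, in electronic energy at ωB97M-V/def2-TZVP//B3LYP-D3(BJ)/def2-SVP in the gas phase.

How high is the pass itself? The step has a barrier of 11.2 kcal/mol above the complex of the two partners, in electronic energy at ωB97M-V/def2-TZVP//B3LYP-D3(BJ)/def2-SVP in the gas phase. The blind forecast of 15.0 kcal/mol for the barrier in electronic energy above the complex of the two partners at ωB97M-V/def2-TZVP//B3LYP-D3(BJ)/def2-SVP in the gas phase was 3.8 kcal/mol too high.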